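The forecaster could see the drawn structures and the two bonds that change, but it could see none of the calculated numbers. For a synthetic chemist, that is the usual position before committing material to a reaction. The reaction as drawn is `O[C@@H]1[C@H](N[C@@H](c2cc3c([nH]2)c(nc[n:2]3)N)[C@@H]1O)CO.[CH3:5][Cl:6]>>Nc1c2[nH]c(cc2[n+:2]([CH3:5])cn1)[C@@H]1N[C@@H]([C@H]([C@H]1O)O)CO.[Cl-:6]`. N2 is a ring nitrogen of the substrate, and C5 is the methyl carbon of the chloromethane. N2-C5 forms and C5-Cl6 breaks. The organic product carries a formal positive charge on N2, and chloride is the other product.

In kind, the step is an SN2 attack on an alkyl halide by the ring nitrogen of a pyridine-type heteroarene.

The forecaster pictured N2 attacking C5 from behind and pushing chloride out in a straight line. It reasoned that two neutral molecules would have to separate charge with nothing around them to ease it, which should make the step hard. Chloride was thought to be only a moderate leaving group. The amino group and the pyrrole nitrogen would push electron density onto N2, and the large ring system could spread the developing positive charge. Both effects should ease the step. Little direct help was expected from the hydroxyl groups, which should lie clear of the departing chloride. The forecaster expected the carbon-chlorine bond to be strongly stretched at the saddle point. The forming N2-C5 bond should also remain clearly longer there than in the product.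

The neural network potential OrbMol v2 provided both geometries and energies. The zero is the complex of the two partners, with gas-phase electronic energy, where nothing else is named.

How high is the step? The computation yields a barrier of 34.3 kcal/mol. The blind forecast of 28.0 kcal/mol for the barrier ended up 6.3 kcal/mol too low. The barrier comes from a single initial conformer.

How far have the two bonds changed at the saddle point? The charges and the Wiberg bond orders come from GFN2-xTB. The computed structure carries a bond order of 0.45 for N2-C5 in the transition structure and a bond order of 0.46 for C5-Cl6.

Next come the lengths, beginning with the bond to chlorine. The chloromethane has a C5-Cl6 length of 1.79 Å at the reactant end of the path. Against that stands C5-Cl6 at 2.36 Å in the transition structure. The forecast of 2.32 Å for C5-Cl6 ended up 0.04 Å too short.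

Now the nitrogen side. The product has an N2-C5 separation of 1.46 Å at the path's end. Beside it stands N2-C5 at 1.89 Å in the transition state. The guess of 1.95 Å for N2-C5 came out 0.06 Å too long. The potential was fitted to ωB97M-V with def2-TZVPD.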